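Start with what is drawn. The azide `CS(=O)(=O)[N:1]=[N+:2]=[N-:5]` has a methylsulfonyl group on N1, then N2 in the middle of the chain, then the bare terminal N5. The alkene `CC(=O)O[CH:4]=[CH2:8]` has an acetoxy group on C4, joined through its oxygen, and C8 is the unsubstituted methylene end. Each molecule offers two reacting ends, so they can meet in two ways.

The substituted carbon at terminal nitrogen path is `CS(=O)(=O)[N:1]=[N+:2]=[N-:5].CC(=O)O[CH:4]=[CH2:8]>>CC(=O)O[C@@H:4]1[N:5]=[N:2][N:1](S(C)(=O)=O)[CH2:8]1`. Here N1-C8 and N5-C4 form, giving `CC(=O)O[C@H:4]1[CH2:8][N:1](S(C)(=O)=O)[N:2]=[N:5]1`, with the acetoxy-bearing C4 beside N5 and the sulfonyl-bearing N1 beside C8. The substituted carbon at substituted nitrogen path is `CS(=O)(=O)[N:1]=[N+:2]=[N-:5].CC(=O)O[CH:4]=[CH2:8]>>CC(=O)O[C@@H:4]1[N:1](S(C)(=O)=O)[N:2]=[N:5][CH2:8]1`. Here N1-C4 and N5-C8 form, giving `CC(=O)O[C@H:4]1[CH2:8][N:5]=[N:2][N:1]1S(C)(=O)=O`, with C4 beside N1. Both products hold a five-membered ring of three nitrogens and two carbons. In both, C4-C8 and N1-N2 drop to single bonds.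

From the structures alone, one would expect the azide to be strongly electron-poor and the acetoxy group to donate into the double bond. The forecaster reasoned that C8 would be the nucleophilic end and C4 the electrophilic end. It reasoned that the terminal N5 would be the electrophilic site of the azide. C8 should therefore bond to N5, and N1 should close onto C4. The acetoxy oxygen was thought to stabilise the positive charge developing at C4. The forecaster argued that the rival pairing would mismatch donor with donor and acceptor with acceptor. The forecaster expected that the substituted carbon at substituted nitrogen path would have the lower barrier, by a clear gap.

Unless something else is named, barriers are counted from the separated molecules and given in electronic energy, in the gas phase, at ωB97M-V/def2-TZVP//B3LYP-D3(BJ)/def2-SVP. The blind forecast that the substituted carbon at substituted nitrogen path would have the lower barrier holds: the barrier in electronic energy above the separated molecules at ωB97M-V/def2-TZVP//B3LYP-D3(BJ)/def2-SVP in the gas phase on the substituted carbon at terminal nitrogen path, 21.1 kcal/mol, is higher than that on the substituted carbon at substituted nitrogen path, 19.7 kcal/mol. On the size of the separation, the blind forecast of 5.0 kcal/mol for the gap by which the substituted carbon at substituted nitrogen path would lie below the other, both barriers taken in electronic energy above the separated molecules at ωB97M-V/def2-TZVP//B3LYP-D3(BJ)/def2-SVP in the gas phase, came out 3.6 kcal/mol too large.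

The substituted carbon at substituted nitrogen path is favoured over the substituted carbon at terminal nitrogen path, of the paths computed, and the barrier in electronic energy above the separated molecules at ωB97M-V/def2-TZVP//B3LYP-D3(BJ)/def2-SVP in the gas phase of the substituted carbon at substituted nitrogen path lies 1.4 kcal/mol below that of the substituted carbon at terminal nitrogen path.

Now the products. The reaction energy in electronic energy between the separate, relaxed molecules of the two sides at ωB97M-V/def2-TZVP//B3LYP-D3(BJ)/def2-SVP in the gas phase on the substituted carbon at terminal nitrogen path, -29.0 kcal/mol, is higher than that on the substituted carbon at substituted nitrogen path, -32.0 kcal/mol.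

Bond orders and charges come next, and charges are IAO charges and bond orders are Wiberg bond orders in the IAO basis, at B3LYP-D3(BJ)/def2-SVP. The transition state is early in both paths, and the two paths are about the same in the mean share of their change in bond order that the two forming bonds have made, the charge on N1 and the charge on N5, all at the transition state.

What differs is the balance between the two forming bonds. The synchronicity at the transition state of the substituted carbon at substituted nitrogen path, 0.82, is smaller than that at the transition state of the substituted carbon at terminal nitrogen path, 0.99. At the transition state of the substituted carbon at terminal nitrogen path, N5-C4 and N1-C8 are about equally far along.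

Turning to the alkene carbons, the calculation has C4 with a charge of 0.04 e at the transition state of the substituted carbon at terminal nitrogen path and C8 with a charge of -0.25 e. For comparison, it has C4 with a charge of 0.10 e at the transition state of the substituted carbon at substituted nitrogen path and C8 with a charge of -0.31 e.

One more pair of barriers belongs here: the barrier in electronic energy above the separated molecules at B3LYP-D3(BJ)/def2-SVP in the gas phase on the substituted carbon at terminal nitrogen path, 14.8 kcal/mol, is higher than that on the substituted carbon at substituted nitrogen path, 11.2 kcal/mol.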